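In `C[C:4](Cl)=[C:8]=O.CC(F)=[C:6]=[O:3]>>C/C(F)=[C:6]1\[C@@:4](C)(Cl)[C:8](=O)[O:3]1`, the bonds C4-C6 and C8-O3 have to form, while C4-C8 and C6-O3 each drop to a single bond. As drawn, from left to right, this step is a [2+2] cycloaddition of two ketenes to a 4-alkylidene beta-lactone (the diketene type). The product carries a four-membered ring of three carbon atoms and one oxygen atom. One ring carbon bears the chlorine and a methyl group, a second bears a carbonyl oxygen, and the third holds an exocyclic double bond to the carbon that carries fluorine and methyl. How high is the climb from the two ketenes to the saddle point between these structures? Does that saddle point have one height or several, and which kind of energy and which starting point does each height belong to?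

As a reference for what comes next, unless something else is named, an energy here is an electronic energy at ωB97M-V/def2-TZVP on geometries from B3LYP-D3(BJ)/def2-SVP in the gas phase, and a barrier is counted from the separated molecules. On that footing the step has a barrier in electronic energy above the separated molecules at ωB97M-V/def2-TZVP//B3LYP-D3(BJ)/def2-SVP in the gas phase that comes to 15.2 kcal/mol. Zero-point energy is the vibrational energy that molecules keep even in their lowest vibrational state. Placing it on the electronic energy, the calculation arrives at a barrier in electronic energy with zero-point energy above the separated molecules at ωB97M-V/def2-TZVP//B3LYP-D3(BJ)/def2-SVP in the gas phase that comes to 15.9 kcal/mol. Going from electronic energy to electronic energy with zero-point energy at B3LYP-D3(BJ)/def2-SVP in the gas phase moves the barrier, counted from the separated molecules, by 0.7 kcal/mol, which counts as about the same. Enthalpy is the next kind of energy, and for it the calculation finds a barrier in enthalpy above the separated molecules at ωB97M-V/def2-TZVP//B3LYP-D3(BJ)/def2-SVP in the gas phase that comes to 15.4 kcal/mol. Free energy comes after enthalpy, and here the step shows a barrier in free energy (harmonic, 1 atm) above the separated molecules at ωB97M-V/def2-TZVP//B3LYP-D3(BJ)/def2-SVP in the gas phase that comes to 28.7 kcal/mol. Going from electronic energy to free energy (harmonic, 1 atm) at B3LYP-D3(BJ)/def2-SVP in the gas phase raises the barrier, counted from the separated molecules, by 13.5 kcal/mol. The treatment of the low modes is the next setting, and it leads to a barrier in free energy (low modes after Grimme, 1 atm) above the separated molecules at ωB97M-V/def2-TZVP//B3LYP-D3(BJ)/def2-SVP in the gas phase that comes to 29.4 kcal/mol. The standard state is the other setting, and its change alone gives a barrier in free energy (harmonic, 1 M) above the separated molecules at ωB97M-V/def2-TZVP//B3LYP-D3(BJ)/def2-SVP in the gas phase that comes to 26.8 kcal/mol. With both settings changed, the step has a barrier in free energy (low modes after Grimme, 1 M) above the separated molecules at ωB97M-V/def2-TZVP//B3LYP-D3(BJ)/def2-SVP in the gas phase that comes to 27.5 kcal/mol.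

Each of these barriers starts from the separated molecules. The path itself has another starting point: the minimum at its reactant end. Counted from there, the saddle point has a barrier in electronic energy above the complex of the two partners at ωB97M-V/def2-TZVP//B3LYP-D3(BJ)/def2-SVP in the gas phase that comes to 18.9 kcal/mol. In free energy the same starting point gives a barrier in free energy (harmonic, 1 atm) above the complex of the two partners at ωB97M-V/def2-TZVP//B3LYP-D3(BJ)/def2-SVP in the gas phase that comes to 23.2 kcal/mol. How far apart do the two zeros lie? Counted from the complex of the two partners the barrier in electronic energy at B3LYP-D3(BJ)/def2-SVP in the gas phase is 5.7 kcal/mol higher than counted from the separated molecules. Keep basis-set superposition in mind: with a double-zeta basis, partners that sit close use each other's basis functions, so the complex and the saddle point both come out a few kcal/mol too low relative to the separated molecules.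

Where does the step lead? Beyond the saddle point stands the product with its four-membered ring. The path has a reaction energy in electronic energy between the minima at the two ends of the path at B3LYP-D3(BJ)/def2-SVP in the gas phase that comes to -41.1 kcal/mol. The step ends with a reaction energy in electronic energy between the minima at the two ends of the path at ωB97M-V/def2-TZVP//B3LYP-D3(BJ)/def2-SVP in the gas phase that comes to -43.7 kcal/mol.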